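The methoxymethyl member: `COC[C:4]1([C:1](=O)[N:2]=[N+:7]=[N-:3])CC1>>COC[C:4]1([N:2]=[C:1]=O)CC1.[N:7]#[N:3]`. The propyl member: `CCC[C:4]1([C:1](=O)[N:2]=[N+:7]=[N-:3])CC1>>CCC[C:4]1([N:2]=[C:1]=O)CC1.[N:7]#[N:3]`. Each of the two reactions drawn here, read from left to right, is a Curtius rearrangement.

In both members a three-membered carbon ring stays intact from reactant to product. Each reactant is an acyl azide attached to a quaternary ring carbon. That carbon, C4, holds its two ring bonds, the carbonyl carbon C1 and one other substituent. C1 bears the carbonyl oxygen and N2, and the azide chain runs N2, N7, N3, with a formal positive charge on N7 and a formal negative charge on N3. The same bond changes are drawn for both members: one bond forms and two break. C4-N2 forms, C4-C1 breaks and N2-N7 breaks, while C1-N2 rises to a double bond and N7-N3 to a triple bond. The products are an isocyanate, in which N2 stands on the ring carbon C4 and C1 links N2 to the oxygen, and dinitrogen, made up of N7 and N3. The one group changed is the other substituent on C4, an atom that gains one bond and loses one. This group is methoxymethyl in the methoxymethyl member and propyl in the propyl member. Each is a chain of three heavy atoms joined to C4 through a methylene carbon; its middle atom is an oxygen in the methoxymethyl member and a methylene carbon in the propyl member.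

Electronic energy and the level B3LYP-D3(BJ)/def2-SVP apply to every barrier here; either member's barrier starts from the reactant at its lowest located minimum; at 1.0 kcal/mol or less a gap counts as too close to call; one set of geometries, from the gas phase, serves both media. The methoxymethyl member comes to a barrier of 41.2 kcal/mol in the gas phase, the propyl member to one of 39.2 kcal/mol; the gap is 2.0 kcal/mol, and the lower barrier is the propyl member's. In a conductor-like polarizable continuum model of acetonitrile one finds a barrier of 38.8 kcal/mol for the methoxymethyl member and of 37.2 kcal/mol for the propyl member; between the two lies a gap of 1.6 kcal/mol, the propyl member being the lower. With the change of medium the methoxymethyl member's barrier moves by -2.4 kcal/mol and the propyl member's by -2.0 kcal/mol: the gap (the propyl member's barrier less the methoxymethyl member's) goes from -2.0 kcal/mol to -1.6 kcal/mol and so moves by 0.4 kcal/mol. With 238 pairs of 183 reactions of this class counted, 1.4 kcal/mol is the median size of a barrier's move and 0.3 kcal/mol that of a gap's; eight of ten gaps move by 0.7 kcal/mol or less; where the gap is called in the gas phase, in 100 pairs, the order holds in the conductor-like model of acetonitrile in 85, turns in none and is too close to call in 15; the class's count takes in this pair too. If a further pair of this class is in question, the gap in the conductor-like model of acetonitrile is estimated as the gap in the gas phase, plus or minus 0.7 kcal/mol in eight cases of ten; the barriers themselves move at least twice as far: 1.4 kcal/mol in the median against 0.3 kcal/mol; what is counted is what the change of medium does to a pair's gap, not the error of the continuum model. For this pair the gap's move is 0.4 kcal/mol: within the 0.7 kcal/mol that covers eight cases of ten; and the order stands: the lower barrier is the propyl member's in the gas phase and in the conductor-like model of acetonitrile.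

How often such an estimate holds was counted on some computed cases of the class; for further cases it may hold less often.

B3LYP-D3(BJ)/def2-SVP puts the gas-phase barriers too high: on the same geometries ωB97M-V/def2-TZVP gives 32.3 kcal/mol for the methoxymethyl member and 30.7 kcal/mol for the propyl member.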